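`CCc1ccc[c:8](-[c:9]2[n:2][o:5][c:1](=O)[o:7]2)c1`

On the left of the arrow stands one molecule, built on a five-membered ring of C9, N2, O5, C1 and O7. C9 is bonded to C8 of a benzene ring, whose ethyl group stands meta to C8, and C1 carries a carbonyl oxygen outside the ring. No hydrogen sits on any labelled atom. The step as drawn is `CCc1ccc[c:8](-[c:9]2[n:2][o:5][c:1](=O)[o:7]2)c1>>CCc1ccc[c:8]([N:2]=[C:9]=[O:7])c1.O=[C:1]=[O:5]`.

The step drawn here, read from left to right, is a loss of carbon dioxide from a dioxazolone to an isocyanate (the Lossen type).

What stands on the right of the arrow? Two molecules: the isocyanate, an open chain of N2, C9 and O7 on the benzene ring at C8, and carbon dioxide, built from C1, O5 and the carbonyl oxygen of C1.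

Which bonds are gone? C8-C9 breaks, and that takes the benzene ring off C9. N2-O5 breaks and C1-O7 breaks. These two lie in the five-membered ring, so the ring is open at two places.

Which bond is new? C8-N2 forms, and the benzene ring stands on nitrogen on the right where it stood on carbon on the left.

What becomes of the two oxygens O5 and O7? C9-O7 rises to a double bond, and O7 is a terminal oxygen on the right, where it was bound to two carbons on the left. O5-C1 rises to a double bond, and O5 is bound to C1 alone on the right, where it was bound to nitrogen and carbon on the left.

Both reaction energies are taken between the separate, relaxed molecules of the two sides, the reactant side's energy being taken off the product side's; in this class one molecule becomes two; the geometries, the harmonic frequencies and the energies all come from one level, B3LYP-D3(BJ)/def2-SVP in the gas phase; 298.15 K, every species an ideal gas at 1 atm.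

This step's reaction energy: -40.7 kcal/mol in electronic energy, -54.7 kcal/mol in free energy; the correction is -14.0 kcal/mol.

-12.5 kcal/mol is the entropy term by itself: splitting one molecule into two trades vibration for translation and rotation; the rest of the correction, -1.5 kcal/mol, is zero-point energy and thermal enthalpy.

Across all classes, over 8,144 computed steps in which one molecule becomes two (none larger than 24 non-hydrogen atoms), the middle one of the corrections is -15.1 kcal/mol; four in five stay between -17.1 kcal/mol and -13.3 kcal/mol; for a step whose class is not counted, that gives: electronic reaction energy less 15.1 kcal/mol, margin 2.0 kcal/mol. That margin comes from the steps counted, most of which lose a small molecule, and does not hold for every class: many steps that split a molecule take off about 18 kcal/mol.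

Narrowed to this class (256 counted steps) the median correction is -14.1 kcal/mol and four in five fall between -14.6 kcal/mol and -13.7 kcal/mol; this step lies inside that range.

The class's rule gives a further step's reaction energy in free energy as its electronic reaction energy less 14.1 kcal/mol, give or take 0.5 kcal/mol, as far as that range reaches from the median; what the margin covers is the correction's spread, not the error of a reaction energy.

On this step the coarser rule gives -55.8 kcal/mol against -54.7 kcal/mol computed: 1.1 kcal/mol apart, inside the coarser rule's margin of 2.0 kcal/mol.

By the class's median, -40.7 kcal/mol less 14.1 kcal/mol, the estimate for this step is -54.8 kcal/mol: a gap of 0.1 kcal/mol to the computed -54.7 kcal/mol, inside the class's margin of 0.5 kcal/mol; of the two the class's rule lands nearer.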